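`C[C:4](O)([N:5]=[O:9])[C:2](=O)O`

Take nothing about this step on trust until the bonds are counted. C2-N5 forms and C4-C2 breaks; these are the two changes that the drawn structures demand. The starting molecule is `C[C:4](O)([N:5]=[O:9])[C:2](=O)O`. In it C4 carries a methyl group, a hydroxyl group, the nitroso nitrogen N5 and the carboxyl carbon C2. The product is `C/[C:4](O)=[N+:5](/[O-:9])[C:2](=O)O`. There the carboxyl group stands on N5, C4-N5 rises to a double bond, N5-O9 drops to a single bond, and the drawing puts a positive formal charge on N5 and a negative one on O9. So the carboxyl group moves from a carbon to the neighbouring nitrogen, and at the saddle point the reacting atoms C2, C4 and N5 form a ring of three atoms.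

What has to be known next? How high is the saddle point above the reactant minimum, and how much does that height depend on the level at which it is evaluated? The saddle point and the minima on both sides were optimised at B3LYP-D3(BJ)/def2-SVP; every other level is a single point on those structures. A convention comes ahead of any energy: what follows is electronic energy at B3LYP-D3(BJ)/def2-SVP in the gas phase wherever nothing else is named, with each barrier counted from the minimum at the reactant end of the path.

The nearest change of level takes the dispersion term away and keeps everything else. What does that term do to the climb? The calculation gives a plain reply: at B3LYP-D3(BJ)/def2-SVP, in electronic energy, the D3(BJ) dispersion term moves the barrier, counted from the minimum at the reactant end of the path, by 0.6 kcal/mol, which counts as about the same.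

Now another functional and another basis set come in. Which way does the barrier go, and by how much? According to the calculation, set against B3LYP-D3(BJ)/def2-SVP, M06-2X/def2-TZVP//B3LYP-D3(BJ)/def2-SVP raises the barrier, counted from the minimum at the reactant end of the path, by 2.5 kcal/mol, both in electronic energy in the gas phase.

One further change of level remains, and the same question is put to it. Here the calculation finds that set against B3LYP-D3(BJ)/def2-SVP, ωB97M-V/def2-TZVP//B3LYP-D3(BJ)/def2-SVP raises the barrier, counted from the minimum at the reactant end of the path, by 3.6 kcal/mol, both in electronic energy in the gas phase.

Shifts are differences, and a sceptic also wants the heights from which they come, level by level in the same order. For this migration the calculation finds that with the saddle point and the minima on both sides kept as optimised at B3LYP-D3(BJ)/def2-SVP, the barrier in electronic energy above the minimum at the reactant end of the path in the gas phase comes to 39.5 kcal/mol at B3LYP-D3(BJ)/def2-SVP, 39.0 kcal/mol at B3LYP/def2-SVP, 42.0 kcal/mol at M06-2X/def2-TZVP and 43.2 kcal/mol at ωB97M-V/def2-TZVP.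

One question is left: where does the product minimum lie against the reactant minimum? At the geometry's own level the calculation gives a reaction energy in electronic energy between the minima at the two ends of the path at B3LYP-D3(BJ)/def2-SVP in the gas phase that comes to 2.9 kcal/mol. With the dispersion term left out it gives a reaction energy in electronic energy between the minima at the two ends of the path at B3LYP/def2-SVP//B3LYP-D3(BJ)/def2-SVP in the gas phase that comes to 2.3 kcal/mol. The third level yields a reaction energy in electronic energy between the minima at the two ends of the path at M06-2X/def2-TZVP//B3LYP-D3(BJ)/def2-SVP in the gas phase that comes to 4.6 kcal/mol. The fourth yields a reaction energy in electronic energy between the minima at the two ends of the path at ωB97M-V/def2-TZVP//B3LYP-D3(BJ)/def2-SVP in the gas phase that comes to 6.9 kcal/mol.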